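The bonds at stake in `C[C:7](C)=[O+:8][O-:5].Fc1ccccc1C[NH2:2]>>C[C:7](C)([O:8][OH:5])[NH:2]Cc1ccccc1F` are C7-N2 and O5-H2, which form, and N2-H2, which breaks. The partner `CC(C)=[O+][O-]` is common to both reactions compared here, and the amine is the one thing exchanged: `NCc1ccccc1F` in the 2-fluorophenyl member, `CC(C)CCN` in the isobutyl member, whose reaction is `C[C:7](C)=[O+:8][O-:5].CC(C)CC[NH2:2]>>CC(C)CC[NH:2][C:7](C)(C)[O:8][OH:5]`. Both amines carry a methylene carbon on N2, and the changed group is attached to that carbon. Neither group stands on a reacting atom; each is one carbon removed from N2, the atom that bonds to C7 and parts with H2. Two questions stand open. What does an exchange made beyond the reacting atoms do to the barrier? And where at the transition state does it appear: in the two bonds at N2, in O5-H2 at the other end of the hydrogen transfer, or nowhere among them?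

Throughout, energies are given in electronic energy at ωB97M-V/def2-TZVP//B3LYP-D3(BJ)/def2-SVP in the gas phase and a barrier is counted from the separated molecules, unless something else is named. For this pair, going from the isobutyl member to the 2-fluorophenyl member raises the barrier in electronic energy above the separated molecules at ωB97M-V/def2-TZVP//B3LYP-D3(BJ)/def2-SVP in the gas phase by 3.5 kcal/mol, from -7.0 kcal/mol to -3.5 kcal/mol.

For the progress of the bonds, by bond order is meant the Wiberg bond order in the IAO basis, by charge the IAO charge, at B3LYP-D3(BJ)/def2-SVP. The transition state is early in both members. The questions begin at N2, with C7-N2 and N2-H2. The optimised structures have C7-N2 at 2.15 Å and O5-H2 at 1.93 Å and N2-H2 at 1.04 Å at the transition state of the isobutyl member, and C7-N2 at 2.15 Å and O5-H2 at 1.88 Å and N2-H2 at 1.04 Å at the transition state of the 2-fluorophenyl member. The two members are about the same in the C7-N2 distance, the N2-H2 distance, the charge on C7, the charge on O5, the charge on N2 and the charge on H2, all at the transition state. That leaves O5-H2, the bond to the terminal oxygen. O5-H2 at the transition state of the isobutyl member, 1.93 Å, is longer than that bond at the transition state of the 2-fluorophenyl member, 1.88 Å.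

Within each structure, how do the three bonds stand to one another? At the transition state of the isobutyl member, C7-N2 is further along than N2-H2, and N2-H2 and O5-H2 are about equally far along at the transition state of the isobutyl member. For the other amine, at the transition state of the 2-fluorophenyl member, N2-H2 is less advanced than C7-N2, and N2-H2 and O5-H2 are about equally far along at the transition state of the 2-fluorophenyl member.

Where does the step end? The reaction energy in electronic energy between the separate, relaxed molecules of the two sides at ωB97M-V/def2-TZVP//B3LYP-D3(BJ)/def2-SVP in the gas phase for the isobutyl member, -44.4 kcal/mol, and that for the 2-fluorophenyl member, -44.3 kcal/mol, are about the same. Reading the barriers once more, the barrier in electronic energy above the separated molecules at B3LYP-D3(BJ)/def2-SVP in the gas phase for the isobutyl member, -10.9 kcal/mol, is lower than that for the 2-fluorophenyl member, -7.9 kcal/mol.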